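Student: When this three-atom molecule adds across the acrylate double bond, what does the journey from two molecules to one ring look like?

Tutor: Start at the reactant end, with nothing yet changed. One partner is `[N-:7]=[N+:6]=[O:2]`, a chain of three atoms: N7 at one end with a formal negative charge, N6 in the middle with a formal positive charge, O2 at the other end. The other partner is `C=CCOC(=O)[CH:1]=[CH2:4]`. It holds two carbon-carbon double bonds. The one that reacts is C4-C1, where C1 carries the ester carbonyl and C4 is the methylene end. The allyl double bond on the far side of the ester oxygen stays as it is drawn.

Now look at the product, `C=CCOC(=O)[C@H:1]1[N:7]=[N:6][O:2][CH2:4]1`. O2 is joined to C4 and N7 is joined to C1, so a ring of five atoms has closed: C1, N7, N6, O2, C4. Two bonds form, O2-C4 and N7-C1. Within the ring, C4-C1 drops to a single bond, and O2-N6 drops to a single bond as well. The reacting atoms make a ring of five atoms at the transition state too, and the acrylate there is s-cis.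

That leaves questions which the drawings do not answer. How high is the top of the path? Where along the path does it lie? Do the two new bonds change as a pair, or one and then the other?

Two conventions are needed for the walk: energies are given in electronic energy at B3LYP-D3(BJ)/def2-SVP in the gas phase, unless something else is named, and a barrier is counted from the complex of the two partners. Also, the bond orders are of Wiberg's kind, in the IAO basis.

Take a point near the start of the stretch and look at the two gaps that have to close, from the oxygen end to the methylene carbon and from the nitrogen end to the carbon next to the ester. In the calculation, 1% into the stretch of the path in which the bonds change, the electronic energy at B3LYP-D3(BJ)/def2-SVP in the gas phase stands at 11.7 kcal/mol above the complex of the two partners; O2-C4 is 2.42 Å long (bond order 0.06), N7-C1 is 2.52 Å long (0.04).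

Next, ask where the top is. The computed path answers that the transition state comes at 49% of the stretch of the path in which the bonds change. Its height comes out as a barrier of 27.0 kcal/mol in electronic energy above the complex of the two partners at B3LYP-D3(BJ)/def2-SVP in the gas phase. On the same geometry, a second method yields a barrier of 30.6 kcal/mol in electronic energy above the complex of the two partners at ωB97M-V/def2-TZVP//B3LYP-D3(BJ)/def2-SVP in the gas phase.

Now go past the top and look at the same two contacts again, with an eye on their lengths, their bond orders and the energy. There, 76% into the stretch of the path in which the bonds change, the electronic energy at B3LYP-D3(BJ)/def2-SVP in the gas phase stands at 17.9 kcal/mol above the complex of the two partners; O2-C4 is 1.72 Å long (bond order 0.71), N7-C1 is 1.80 Å long (0.72).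

What remains is your question about the sequence of the two new bonds. On that, along the path O2-C4 and N7-C1 change together.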